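`C[S@:3](=[O:1])[CH2:8]/[CH:7]=[CH:2]/c1ccco1`

C2-O1 has to form and C8-S3 has to break in `C[S@:3](=[O:1])[CH2:8]/[CH:7]=[CH:2]/c1ccco1>>C[S:3][O:1][C@H:2](c1ccco1)[CH:7]=[CH2:8]`. The step drawn here, read from left to right, is a [2,3]-sigmatropic rearrangement of an allylic sulfoxide or selenoxide (the Mislow-Evans type). The reactant, `C[S@:3](=[O:1])[CH2:8]/[CH:7]=[CH:2]/c1ccco1`, is a methyl sulfoxide: S3 carries a methyl group, the doubly bonded O1 and the methylene carbon C8, and it is drawn as a stereocentre. From C8 the allyl chain runs through C7 to C2, with a trans double bond between C7 and C2. C2 bears one hydrogen and a furan ring, attached through the ring carbon next to the ring oxygen. The product, `[CH2:8]=[CH:7][C@H:2]([O:1][S:3]C)c1ccco1`, is a sulfenate ester: O1 links S3 to C2, and S3 holds only O1 and its methyl group. S3-O1 drops to a single bond. C2-C7 also drops to a single bond, and C7-C8 rises to a double bond, giving a vinyl group with C8 as its methylene end. C2 now carries hydrogen, O1, the furan ring and C7, and the product's stereocentre is drawn there. At the transition state, O1, S3, C8, C7 and C2 form a ring of five atoms. The energies are electronic, in the gas phase; a reaction energy is the difference between the reactant and the product, each at its lowest located minimum; the geometries come from B3LYP-D3(BJ)/def2-SVP and stay the same at both levels. From B3LYP-D3(BJ)/def2-SVP to ωB97M-V/def2-TZVP this step's reaction energy goes from -1.0 kcal/mol to 6.2 kcal/mol; the shift is +7.2 kcal/mol; the two levels give the reaction energy opposite signs. Among the 139 steps counted for this class, the same change of level shifts the reaction energy by +8.8 kcal/mol in the median, by +2.1 kcal/mol to +10.7 kcal/mol in eight of ten; this step is among those counted and lies inside that span. On a further step of the class, the reaction energy at ωB97M-V/def2-TZVP is estimated as the one at B3LYP-D3(BJ)/def2-SVP plus 8.8 kcal/mol; the margin is 6.7 kcal/mol, that span's farthest reach from its median; what the margin covers is the shift's spread among the counted steps, not the error of either level. Worked on this step, -1.0 kcal/mol plus 8.8 kcal/mol makes 7.8 kcal/mol; at ωB97M-V/def2-TZVP the calculation gives 6.2 kcal/mol, a gap of 1.6 kcal/mol, inside the margin.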